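`Cl[c:7]1o[cH:2][cH:5][cH:4]1.O=C[C:1](F)=[CH2:8]`

I start with the ring in which the bonds change. At the saddle point the reacting atoms form a ring of six: C7, C4, C5, C2, C8, C1. I trace it once round and it closes.

Now the two molecules. The diene is `Cl[c:7]1o[cH:2][cH:5][cH:4]1`. It is a five-membered ring with one oxygen. C7 bears the chlorine, and C2 sits on the other side of the oxygen. The second molecule is `O=C[C:1](F)=[CH2:8]`. Its C1 bears the fluorine and the aldehyde group. C8 is the methylene end.

I read the product next: `O=C[C@:1]1(F)[C@@:7]2(Cl)O[C@H:2]([CH:5]=[CH:4]2)[CH2:8]1`. Two bonds form. C7-C1 is a new bond. C2-C8 is a new bond. I go through the remaining bonds one at a time. C7-C4 drops to a single bond. C5-C2 drops to a single bond. C1-C8 drops to a single bond. C4-C5 rises to a double bond. The oxygen still joins C7 and C2, so it now bridges the new six-membered carbon ring. The chlorine on C7 and the fluorine on C1 end up on neighbouring carbons.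

The shape of the transition state is endo, and the aldehyde partner is s-cis. I note that and go on.

Now I need energies, and I fix the convention once: the level is B3LYP-D3(BJ)/def2-SVP in the gas phase and the energies are given in electronic energy, unless something else is named; a barrier is counted from the separated molecules. The saddle point and the minima on both sides were optimised there. Every other level is a single point on those structures.

What is open? How much does the barrier differ when I leave the geometry's own level? In which direction does each of the other levels take it? How high is it at each of them?

I take the shifts by name, one level after another. To begin, set against B3LYP-D3(BJ)/def2-SVP, B3LYP/6-31G(d)//B3LYP-D3(BJ)/def2-SVP raises the barrier, counted from the separated molecules, by 7.5 kcal/mol, both in electronic energy in the gas phase. With the dispersion term kept, set against B3LYP-D3(BJ)/def2-SVP, B3LYP-D3(BJ)/6-31G(d)//B3LYP-D3(BJ)/def2-SVP lowers the barrier, counted from the separated molecules, by 1.1 kcal/mol, both in electronic energy in the gas phase. For the third level, set against B3LYP-D3(BJ)/def2-SVP, M06-2X/6-311+G(d,p)//B3LYP-D3(BJ)/def2-SVP raises the barrier, counted from the separated molecules, by 2.9 kcal/mol, both in electronic energy in the gas phase. For the fourth, set against B3LYP-D3(BJ)/def2-SVP, PBE0-D3(BJ)/def2-TZVP//B3LYP-D3(BJ)/def2-SVP moves the barrier, counted from the separated molecules, by 0.5 kcal/mol, which counts as about the same, both in electronic energy in the gas phase.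

Those are the shifts. The barriers themselves come next, for this one saddle point: keeping the structures of the saddle point and of the minima on both sides as B3LYP-D3(BJ)/def2-SVP gave them, the barrier in electronic energy above the separated molecules in the gas phase is 13.1 kcal/mol at B3LYP-D3(BJ)/def2-SVP, 20.6 kcal/mol at B3LYP/6-31G(d), 12.0 kcal/mol at B3LYP-D3(BJ)/6-31G(d), 16.0 kcal/mol at M06-2X/6-311+G(d,p) and 12.6 kcal/mol at PBE0-D3(BJ)/def2-TZVP.

The reaction energies get the same walk. The geometry's own level yields a reaction energy of -9.8 kcal/mol in electronic energy between the separate, relaxed molecules of the two sides at B3LYP-D3(BJ)/def2-SVP in the gas phase. The single point that comes next has a reaction energy of -4.1 kcal/mol in electronic energy between the separate, relaxed molecules of the two sides at B3LYP/6-31G(d)//B3LYP-D3(BJ)/def2-SVP in the gas phase. Then I write down a reaction energy of -12.6 kcal/mol in electronic energy between the separate, relaxed molecules of the two sides at B3LYP-D3(BJ)/6-31G(d)//B3LYP-D3(BJ)/def2-SVP in the gas phase. After that stands a reaction energy of -15.4 kcal/mol in electronic energy between the separate, relaxed molecules of the two sides at M06-2X/6-311+G(d,p)//B3LYP-D3(BJ)/def2-SVP in the gas phase. The walk ends with a reaction energy of -14.9 kcal/mol in electronic energy between the separate, relaxed molecules of the two sides at PBE0-D3(BJ)/def2-TZVP//B3LYP-D3(BJ)/def2-SVP in the gas phase.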